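What can be read off the drawing before any number is asked for? The reactant `C[C:6](=[C:7]=N)[CH2:5][CH:4]=O` carries a formyl group, whose carbon is C4, on the methylene carbon C5. C5 is attached to C6, which also bears a methyl group. C6 is doubly bonded to C7, and C7 is doubly bonded to a nitrogen that carries one hydrogen. In the product `[H]/N=[C:7](/[CH:4]=O)[C:6](C)=[CH2:5]` the formyl group stands on C7, and C5 is a terminal methylene. So C7-C4 forms and C4-C5 breaks. C6-C5 rises to a double bond, and C7-C6 drops to a single bond. The nitrogen keeps its double bond to C7, and the methyl group stays where it was. The reacting atoms C4, C5, C6 and C7 form a ring of four atoms at the transition state.

What would one expect from this alone? The forecaster reasoned that one old bond and one new bond share the same migrating carbon, so the shift should run as one continuous event. It reasoned that such a migration should be balanced in its bonding, so the transition state was expected near the middle. The forecaster argued that a shift across four centres could not use well-aligned orbital overlap, so the barrier should be felt. The forecaster thought that the old bond would have to lengthen before the migrating carbon could reach C7, so C4-C5 was expected to change ahead of C7-C4.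

Before any value can be weighed, it has to be known what is counted. On the energies: unless something else is named, an energy here is an electronic energy at B3LYP-D3(BJ)/def2-SVP in the gas phase, and a barrier is counted from the minimum at the reactant end of the path. On the other quantities, the charges are IAO charges and the bond orders are of Wiberg's kind, in the IAO basis.

Where on the path does the top stand, and what do the two bonds at C4 look like there? At the top of the profile the migrating carbon sits between its two partners: 40% into the stretch of the path in which the bonds change, the electronic energy at B3LYP-D3(BJ)/def2-SVP in the gas phase stands at 59.9 kcal/mol above the minimum at the reactant end of the path; C7-C4 is 1.87 Å long (bond order 0.47), C4-C5 is 1.93 Å long (0.50). As to where the saddle point lies, the blind forecast that the transition state would be central holds: judged by how far the bond changes have come, the transition state is central.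

Which of the two bonds moves first? On the sequence of the two bonds, the forecast that C4-C5 would change before C7-C4 along the path does not hold: along the path C4-C5 and C7-C4 change together.

How high is the climb? The path's own level yields a barrier in electronic energy above the minimum at the reactant end of the path at B3LYP-D3(BJ)/def2-SVP in the gas phase that comes to 59.9 kcal/mol. A single-point energy on the same geometries returns a barrier in electronic energy above the minimum at the reactant end of the path at ωB97M-V/def2-TZVP//B3LYP-D3(BJ)/def2-SVP in the gas phase that comes to 60.8 kcal/mol. For the height, the blind forecast of 38.0 kcal/mol for the barrier in electronic energy above the minimum at the reactant end of the path at B3LYP-D3(BJ)/def2-SVP in the gas phase lies 21.9 kcal/mol under the calculated value.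

Does anything interrupt the way from one side to the other? The blind forecast that the path would run in one stage holds: the path has a single stage.

What remains to be checked is where C4 has ended up near the product end, and what is left of its old link to C5. There the calculation finds that 98% into the stretch of the path in which the bonds change, the electronic energy at B3LYP-D3(BJ)/def2-SVP in the gas phase stands at 15.0 kcal/mol above the minimum at the reactant end of the path; C7-C4 is 1.53 Å long (bond order 0.91), C4-C5 is 2.63 Å long (0.05).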